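Notes to self on the ways these two molecules can close a ring.

Start with the drawings. The diene is `N#C[C:1]([CH:4]=[CH2:8])=[CH2:5]`. C1 carries the cyano group and is bonded to the methylene end C5 and to C4, and C4 runs on to the second methylene end, C8. The cyano group therefore stands on one of the diene's two inner carbons. The dienophile is `C[C:7](C1CC1)=[S:6]`. C7 carries a methyl group and a cyclopropyl group and is double-bonded to S6.

The two ends of the diene differ, and the two ends of the dienophile differ too. That gives two orientations. In the opposite orientation, C5-C7 and C8-S6 form, and S6 lands on the methylene end that is remote from C1: `N#C[C:1]([CH:4]=[CH2:8])=[CH2:5].C[C:7](C1CC1)=[S:6]>>C[C@@:7]1(C2CC2)[CH2:5][C:1](C#N)=[CH:4][CH2:8][S:6]1`. In the near orientation, C8-C7 and C5-S6 form, and S6 lands on the methylene end attached to C1: `N#C[C:1]([CH:4]=[CH2:8])=[CH2:5].C[C:7](C1CC1)=[S:6]>>C[C@:7]1(C2CC2)[CH2:8][CH:4]=[C:1](C#N)[CH2:5][S:6]1`.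

In both drawn products the ring has six atoms, one of them S6. C7-S6 drops to a single bond, C1-C4 rises to a double bond, and C5-C1 and C4-C8 drop to single bonds.

Each orientation also comes in two shapes, endo and exo, with cyclopropyl as the reference group. That makes four paths, named by shape and by where sulfur goes: exo opposite, endo opposite, exo near, endo near. In all four, the reacting atoms form a ring of six atoms at the transition state.

Bond orders are Wiberg bond orders in the IAO basis and charges are IAO charges, at B3LYP-D3(BJ)/def2-SVP.

Open questions: how far have the new bonds come at each transition state? How high is each barrier? Does orientation or shape separate the paths? Do the two new bonds of a path keep pace?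

Take the opposite orientation. On average the two forming bonds stand at 34% of their change in bond order at the transition state of the exo sulfur opposite inner substituent path, and on average the two forming bonds stand at 34% of their change in bond order at the transition state of the endo sulfur opposite inner substituent path. For the exo case there is a finer statement: at the transition state of the exo sulfur opposite inner substituent path, C5-C7 and C8-S6 are about equally far along.

Over to the near orientation, with C8-C7 and C5-S6 as the new bonds. On average the two forming bonds stand at 35% of their change in bond order at the transition state of the exo sulfur near inner substituent path, and on average the two forming bonds stand at 36% of their change in bond order at the transition state of the endo sulfur near inner substituent path. Placing all of them on the path, the transition state is early in all four paths.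

Now the heights. What follows is electronic energy at ωB97M-V/def2-TZVP on geometries from B3LYP-D3(BJ)/def2-SVP in the gas phase, with each barrier counted from the separated molecules, wherever nothing else is named. In rising order of the barrier in electronic energy above the separated molecules at ωB97M-V/def2-TZVP//B3LYP-D3(BJ)/def2-SVP in the gas phase: the endo sulfur near inner substituent path, 14.5 kcal/mol, and the endo sulfur opposite inner substituent path, 14.6 kcal/mol, and the exo sulfur near inner substituent path, 14.8 kcal/mol, and the exo sulfur opposite inner substituent path, 14.8 kcal/mol, about the same.

Look closely at the two endo paths: the barrier in electronic energy above the separated molecules at ωB97M-V/def2-TZVP//B3LYP-D3(BJ)/def2-SVP in the gas phase of the endo sulfur opposite inner substituent path and that of the endo sulfur near inner substituent path lie 0.1 kcal/mol apart, which counts as about the same. For these two, the endo sulfur near inner substituent path and the endo sulfur opposite inner substituent path lie too close to name a winner. Within the near orientation, the barrier in electronic energy above the separated molecules at ωB97M-V/def2-TZVP//B3LYP-D3(BJ)/def2-SVP in the gas phase of the endo sulfur near inner substituent path and that of the exo sulfur near inner substituent path lie 0.3 kcal/mol apart, which counts as about the same. The whole series spans a range of 0.3 kcal/mol between the lowest and the highest value of the barrier in electronic energy above the separated molecules at ωB97M-V/def2-TZVP//B3LYP-D3(BJ)/def2-SVP in the gas phase in the series.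

And the products? In rising order of the reaction energy in electronic energy between the separate, relaxed molecules of the two sides at ωB97M-V/def2-TZVP//B3LYP-D3(BJ)/def2-SVP in the gas phase: the endo sulfur opposite inner substituent path, -37.3 kcal/mol, and the exo sulfur opposite inner substituent path, -37.3 kcal/mol, and the endo sulfur near inner substituent path, -37.2 kcal/mol, and the exo sulfur near inner substituent path, -37.2 kcal/mol, about the same.

What sets the transition states apart? One question at a time. Do the new bonds keep pace? In rising order of the synchronicity at the transition state: the exo sulfur near inner substituent path, 0.82; the endo sulfur near inner substituent path, 0.89; the endo sulfur opposite inner substituent path, 0.95, and the exo sulfur opposite inner substituent path, 0.97, about the same.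

Where does the charge on sulfur stand? In rising order of the charge on S6 at the transition state: the endo sulfur opposite inner substituent path, -0.10 e, and the endo sulfur near inner substituent path, -0.09 e, and the exo sulfur opposite inner substituent path, -0.09 e, about the same; the exo sulfur near inner substituent path, -0.05 e.

And the methylene ends of the diene? Exo shape, opposite orientation: C5 with a charge of -0.24 e at the transition state of the exo sulfur opposite inner substituent path and C8 with a charge of -0.23 e. Exo shape, near orientation: C8 with a charge of -0.27 e at the transition state of the exo sulfur near inner substituent path and C5 with a charge of -0.22 e. Endo shape, opposite orientation: C5 with a charge of -0.24 e at the transition state of the endo sulfur opposite inner substituent path and C8 with a charge of -0.23 e. Endo shape, near orientation: C8 with a charge of -0.27 e at the transition state of the endo sulfur near inner substituent path and C5 with a charge of -0.22 e.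

Last, the same four paths once more, for comparison with the barriers above. The calculation also has a barrier on the endo sulfur opposite inner substituent path of 7.5 kcal/mol in electronic energy above the separated molecules at B3LYP-D3(BJ)/def2-SVP in the gas phase. Beside it stands a barrier on the endo sulfur near inner substituent path of 7.9 kcal/mol in electronic energy above the separated molecules at B3LYP-D3(BJ)/def2-SVP in the gas phase. Then comes a barrier on the exo sulfur opposite inner substituent path of 8.0 kcal/mol in electronic energy above the separated molecules at B3LYP-D3(BJ)/def2-SVP in the gas phase. Next comes a barrier on the exo sulfur near inner substituent path of 8.1 kcal/mol in electronic energy above the separated molecules at B3LYP-D3(BJ)/def2-SVP in the gas phase.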